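`[H]/[N:7]=[C:2](N)\[C:6](C)=[CH:4]\C`

Four atoms carry all the change in this step: N7, C2, C6 and C4, and at the saddle point they form a ring of four reacting atoms. The starting material is `[H]/[N:7]=[C:2](N)\[C:6](C)=[CH:4]\C`. Reading along the chain, N7 is the imine nitrogen with its one hydrogen. It is doubly bonded to C2, which also holds the amino group. C2 is singly bonded to C6, the carbon with a methyl group, and C6 is doubly bonded to C4, the end carbon that has one hydrogen and a methyl group of its own.

The product is `C[CH:4]1[NH:7][C:2](N)=[C:6]1C`. Here the two ends of that chain have met. C4-N7 forms, and that is the only new bond in the drawn structures. The rest is a shuffle of double bonds along the chain. C2-N7 drops to a single bond. C6-C4 drops to a single bond. C2-C6 rises to a double bond. No bond breaks outright, and no atom leaves.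

For anyone who wants to use such a ring closure, the questions are plain. How high is the climb to the saddle point? How much does that number move when the energy is taken again with another method on the structures already found? What part does the dispersion term play?

One convention comes before any number: barriers are counted from the minimum at the reactant end of the path; unless something else is named they are given in electronic energy, in the gas phase, at B3LYP-D3(BJ)/def2-SVP. The saddle point and the minima on both sides of it were located there, and every other method is an energy evaluation on those same structures.

The barriers come next, one method after another: with the saddle point and the minima on both sides kept as optimised at B3LYP-D3(BJ)/def2-SVP, the barrier in electronic energy above the minimum at the reactant end of the path in the gas phase comes to 53.1 kcal/mol at B3LYP-D3(BJ)/def2-SVP, 52.8 kcal/mol at B3LYP/def2-SVP, 55.6 kcal/mol at M06-2X/def2-TZVP and 54.1 kcal/mol at ωB97M-V/def2-TZVP.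

The reaction energy gets its own turn. For the geometry's own method the calculation gives a reaction energy in electronic energy between the minima at the two ends of the path at B3LYP-D3(BJ)/def2-SVP in the gas phase that comes to 21.5 kcal/mol. Leaving out the dispersion term, the calculation gives a reaction energy in electronic energy between the minima at the two ends of the path at B3LYP/def2-SVP//B3LYP-D3(BJ)/def2-SVP in the gas phase that comes to 20.7 kcal/mol. The next method yields a reaction energy in electronic energy between the minima at the two ends of the path at M06-2X/def2-TZVP//B3LYP-D3(BJ)/def2-SVP in the gas phase that comes to 20.6 kcal/mol. The remaining one yields a reaction energy in electronic energy between the minima at the two ends of the path at ωB97M-V/def2-TZVP//B3LYP-D3(BJ)/def2-SVP in the gas phase that comes to 20.4 kcal/mol.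

Now the shifts in the barrier against the method that found the structures. On the dispersion question, the calculation finds that at B3LYP-D3(BJ)/def2-SVP, in electronic energy, the D3(BJ) dispersion term moves the barrier, counted from the minimum at the reactant end of the path, by 0.3 kcal/mol, which counts as about the same. On the change of method, the calculation finds that set against B3LYP-D3(BJ)/def2-SVP, M06-2X/def2-TZVP//B3LYP-D3(BJ)/def2-SVP raises the barrier, counted from the minimum at the reactant end of the path, by 2.5 kcal/mol, both in electronic energy in the gas phase.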